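Put yourself where the forecaster stood. It could see the two structures and the bonds that change, and it could see no number of the calculation: no energy, no length, no bond order. You start from the same place, with the step as drawn: `C[N+:3](=[CH2:7])[CH2-:1].C/[CH:4]=[CH:5]\CC#N>>C[N:3]1[CH2:7][C@H:4](C)[C@H:5](CC#N)[CH2:1]1`.

The step drawn here, read from left to right, is a 1,3-dipolar cycloaddition of an azomethine ylide to an alkene.

Partner A is `[CH2:7]=[N+:3]([CH2-:1])C`, which bears C1, N3 and C7, and partner B is `C/[CH:4]=[CH:5]\CC#N`, which bears C4 and C5.

What can you read off these structures? In partner A, N3 carries a methyl group and is bonded to the two end carbons, C1 and C7. In partner B, C4 carries a methyl group and C5 a cyanomethyl group, and the two substituents stand cis on the double bond. Which bonds must form? C7-C4 and C1-C5 form, and that closes a five-membered ring of N3, C7, C4, C5 and C1. C4-C5 drops to a single bond, and so does N3-C7.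

What did the forecaster make of all this? The forecaster reasoned that the dipole had no stabilising group on either end carbon and would be a high-energy, strongly nucleophilic partner. The forecaster expected a small gap between that dipole and the alkene pi orbitals. The forecaster thought such a dipole would add to even a plain alkene over a low barrier. The forecaster judged the alkene to be unactivated because a methylene insulated the cyano group from the double bond. The forecaster reasoned that the inductive pull of the cyano group would still make C5 marginally the more electrophilic end, which is probably mistaken, as such a pull tends to make the far carbon, C4, the more electrophilic one. On that premise, the forecaster expected C1-C5 to be slightly more advanced than C7-C4. The forecaster expected a strongly exothermic reaction and an early transition state with long forming bonds. The forecaster concluded with a figure for each forming bond and one for the barrier above the complex of the two partners.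

Now open the calculation, and begin with the geometry. How far apart are the atoms that must bond? Take the contact on the methyl-bearing carbon, where the optimised saddle point has C7-C4 at 2.42 Å at the transition state.

The forecast of 2.31 Å for C7-C4 turned out 0.11 Å too short, which counts as a hit.

Move to the contact on the carbon with the cyanomethyl group, and you find C1-C5 at 2.52 Å.

The forecast of 2.22 Å for C1-C5 turned out 0.30 Å too short. By these lengths, the guess that C1-C5 would be slightly more advanced than C7-C4 did not hold.

For scale, the finished ring has C7-C4 at 1.53 Å at the product end of the path and C1-C5 at 1.55 Å.

Next, look at the electrons. By bond order is meant the Wiberg bond order in the IAO basis, by charge the IAO charge, at B3LYP-D3(BJ)/def2-SVP. The two new bonds show a C7-C4 bond order of 0.27 at the transition state and a C1-C5 bond order of 0.25. The old alkene bond stands at a C4-C5 bond order of 1.63, and the two bonds to nitrogen in the dipole show a C7-N3 bond order of 1.34 and an N3-C1 bond order of 1.34. What about the end carbons of the dipole? For C7 you can compare -0.37 e on C7 at the reactant end of the path with -0.29 e on C7 at the transition state. For C1 the pair is -0.38 e on C1 at the reactant end of the path and -0.31 e on C1 at the transition state.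

How far has each new bond come? C7-C4 has made 24% of its change in bond order, and C1-C5 has made 22% of its change in bond order. On average the two forming bonds stand at 23% of their change in bond order, with a synchronicity of 0.95 at the transition state. C7-C4 and C1-C5 are about equally far along at the transition state, and the path runs in one stage.

What, then, is the character of this saddle point? The blind forecast that the transition state would be early holds: the transition state is early.

That leaves the energies, and you need their convention now: energies are given in electronic energy at ωB97M-V/def2-TZVP//B3LYP-D3(BJ)/def2-SVP in the gas phase and a barrier is counted from the complex of the two partners, unless something else is named. What do the partners pay to take up this geometry? Partner A needs 5.6 kcal/mol of electronic energy to distort partner A into its transition-state shape at B3LYP-D3(BJ)/def2-SVP in the gas phase. Partner B needs 7.0 kcal/mol of electronic energy to distort partner B into its transition-state shape at B3LYP-D3(BJ)/def2-SVP in the gas phase. Set against these costs is an electronic interaction energy of -17.9 kcal/mol between the two distorted partners at the transition state at B3LYP-D3(BJ)/def2-SVP in the gas phase.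

Next comes the whole reaction, with a -68.4 kcal/mol reaction energy between the minima at the two ends of the path, in electronic energy at ωB97M-V/def2-TZVP//B3LYP-D3(BJ)/def2-SVP in the gas phase. And how high is the pass itself? The calculation arrives at a barrier that comes to 4.9 kcal/mol above the complex of the two partners, in electronic energy at ωB97M-V/def2-TZVP//B3LYP-D3(BJ)/def2-SVP in the gas phase.

The blind forecast of 14.0 kcal/mol for the barrier in electronic energy above the complex of the two partners at ωB97M-V/def2-TZVP//B3LYP-D3(BJ)/def2-SVP in the gas phase turned out 9.1 kcal/mol too high.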